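Faced with `C[C:6](=[O:2])/[CH:9]=[CH:8]/C(F)(F)F.CC(C)O[CH:1]=[CH2:7]>>CC(C)O[C@H:1]1[O:2][C:6](C)=[CH:9][C@H:8](C(F)(F)F)[CH2:7]1`, the forecaster thought about where electron density would go. As drawn, from left to right, this step is a hetero-Diels-Alder reaction of a heterodiene with an alkene. Partner A is `C[C:6](=[O:2])/[CH:9]=[CH:8]/C(F)(F)F`, which bears O2, C6, C8 and C9, and partner B is `[CH2:7]=[CH:1]OC(C)C`, which bears C1 and C7.

What can be read from the drawing alone? C8 carries the trifluoromethyl group, C6 carries the methyl group and O2, and C1 carries the isopropoxy group. C8-C7 and O2-C1 are the new bonds, and a ring of six atoms closes. C6-O2 drops to a single bond, C9-C6 rises to a double bond, C8-C9 drops to a single bond and C7-C1 drops to a single bond. Everything beyond that has to be argued.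

The forecaster reasoned that the trifluoromethyl group and the ketone would pull electron density away from C8. It reasoned that the isopropoxy oxygen on C1 would push density onto C7. The forecaster concluded that a nucleophilic C7 would attack an electrophilic C8. From that it expected C8-C7 to be the short contact at the saddle point and O2-C1 to be the long one. The forecaster argued that this polar match should keep the barrier above the complex down. It judged that the transition state would be early.

Three things now have to be known: how high the climb is, how long the two contacts are, and where the saddle point lies on the path. The climb comes first, and its terms must be fixed before any figure is trusted. Unless something else is named, an energy here is an electronic energy at ωB97X-D/def2-TZVP on geometries from B3LYP-D3(BJ)/def2-SVP in the gas phase and a barrier is counted from the complex of the two partners. The transition state computed for this step is the exo one. How much of the answer hangs on the method? With the saddle point and the minima on both sides kept as optimised at B3LYP-D3(BJ)/def2-SVP, the barrier in electronic energy above the complex of the two partners in the gas phase comes to 15.2 kcal/mol at B3LYP-D3(BJ)/def2-SVP, 17.1 kcal/mol at B3LYP/6-31G(d), 18.7 kcal/mol at M06-2X/6-311+G(d,p), 20.0 kcal/mol at ωB97X-D/6-311+G(d,p) and 20.7 kcal/mol at ωB97X-D/def2-TZVP. The blind forecast of 13.5 kcal/mol for the barrier in electronic energy above the complex of the two partners at ωB97X-D/def2-TZVP//B3LYP-D3(BJ)/def2-SVP in the gas phase turned out 7.2 kcal/mol too low.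

What waits at the other end of the path? The calculation places there a -32.5 kcal/mol reaction energy at ωB97X-D/def2-TZVP//B3LYP-D3(BJ)/def2-SVP in the gas phase, in electronic energy, between the minima at the two ends of the path. Is there a stop on the way? The path has a single stage. Which pair of frontier orbitals stands closest? The gap from the HOMO of partner B to the LUMO of partner A at B3LYP-D3(BJ)/def2-SVP, 3.7 eV, is smaller than the gap from the HOMO of partner A to the LUMO of partner B at B3LYP-D3(BJ)/def2-SVP, 8.2 eV. What does reaching the saddle point cost each partner in shape? The electronic distortion energy of partner A at B3LYP-D3(BJ)/def2-SVP in the gas phase, 18.2 kcal/mol, is larger than that of partner B, 9.4 kcal/mol. Between the two partners in those shapes, the calculation reports an electronic interaction energy of -20.7 kcal/mol between the two distorted partners at the transition state at B3LYP-D3(BJ)/def2-SVP in the gas phase.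

Now the contacts themselves, one at a time. The optimised saddle point has C8-C7 at 2.03 Å at the transition state. The forecast of 2.05 Å for C8-C7 turned out 0.02 Å too long, which counts as a hit. The other contact comes out with O2-C1 at 2.40 Å. The forecast of 2.65 Å for O2-C1 turned out 0.25 Å too long. A length means little without its end point, and the finished ring supplies one, with C8-C7 at 1.53 Å at the product end of the path and O2-C1 at 1.43 Å.

Lengths alone leave the position on the path open, so a second measure is needed. By bond order is meant the Wiberg bond order in the IAO basis, by charge the IAO charge, at B3LYP-D3(BJ)/def2-SVP. The saddle point has C8-C7 with a bond order of 0.47 at the transition state and O2-C1 with a bond order of 0.15. Within partner A, the same structure has C9-C6 with a bond order of 1.29, C8-C9 with a bond order of 1.39 and C6-O2 with a bond order of 1.54. How much of the way has each new bond covered? C8-C7 has covered 47% of the way to its product bond order, and O2-C1 has covered 17% of the way to its product bond order. The two forming bonds have made 32% of their change in bond order on average. The blind forecast that the transition state would be early holds: this is an early transition state.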